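The step as drawn: `COC(=O)C[C:2]([C-:9](C(F)(F)F)[N+:7](C)=[CH2:3])=[O:8]>>COC(=O)C[C:2]1=[C:9](C(F)(F)F)[N:7](C)[CH2:3][O:8]1`. As drawn, from left to right, this step is a ring closure of an acyl azomethine ylide to a 4-oxazoline.

C9, the carbon drawn with the negative charge, bears a trifluoromethyl group and has two further neighbours: the carbonyl carbon C2 and the positively charged nitrogen N7. N7 carries a methyl group and is double-bonded to C3, a methylene end with two hydrogens. C2 holds O8 by a double bond, and its remaining substituent is a methylene group that leads to a methyl ester. The reactant is open-chain: the atoms C3, N7, C9, C2 and O8 run in a row, and the two ends of that row, C3 and O8, are unbonded. One bond forms in this step: C3-O8, between the methylene end and the carbonyl oxygen. N7-C3 drops to a single bond, and N7 is neutral in the product. C2-O8 drops to a single bond. C9-C2 rises to a double bond, and C9 is uncharged in the product. The product is a five-membered ring of O8, C2, C9, N7 and C3. In it, C3 is a methylene carbon bonded to both N7 and O8, and the ring's one double bond has oxygen on C2 and nitrogen on C9.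

A solvent model enters by single points alone, on the geometries optimised in the gas phase; barriers are told in electronic energy, at B3LYP-D3(BJ)/def2-SVP; barriers are heights above the reactant at its lowest located minimum. This step's barrier stands at 3.1 kcal/mol in the gas phase and at 4.8 kcal/mol in a conductor-like polarizable continuum model of acetonitrile; that makes a shift of +1.7 kcal/mol. In the class as counted, 43 steps, the shift of the barrier has +1.2 kcal/mol as its median and +0.4 kcal/mol to +2.0 kcal/mol as the span of eight in ten; this step belongs to those counted and lies within that span. When a further step of the class is taken up, the class's rule gives that step's barrier in the conductor-like model of acetonitrile as the one in the gas phase plus 1.2 kcal/mol, plus or minus 0.8 kcal/mol, the farthest that the span runs from its median; the margin speaks of the shift alone and leaves open whether the continuum model is right; the margin of this class is larger than half of its median shift (0.8 kcal/mol against 1.2 kcal/mol): in eight of ten counted steps the barrier shifts the same way, by +0.4 kcal/mol at one end and +2.0 kcal/mol at the other. Worked through for this step, 3.1 kcal/mol plus 1.2 kcal/mol equals 4.3 kcal/mol, while the conductor-like model of acetonitrile gives 4.8 kcal/mol; the gap, 0.5 kcal/mol, lies inside the margin; without the 1.2 kcal/mol of the rule the gap is 1.7 kcal/mol.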